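For later me: one saddle point, several honest numbers, so keep them apart. Reading the drawing comes first: `Clc1ccccc1[C:9]#[N+:1][O-:2].C/[CH:5]=[CH:3]\C=O>>C[C@H:5]1[C:9](c2ccccc2Cl)=[N:1][O:2][C@H:3]1C=O`. C9 carries a phenyl ring with chlorine on the ring carbon next to the point of attachment, and C9 is triply bonded to N1. N1 has a formal plus charge and holds O2, which has a formal minus charge. In the other partner, C5 carries a methyl group and C3 carries the aldehyde group, and C5 and C3 are joined by a double bond. C9-C5 forms and O2-C3 forms, so a ring of five atoms closes: C9, N1, O2, C3 and C5. C5-C3 drops to a single bond, and C9-N1 is drawn double in the product.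

The step drawn here, read from left to right, is a 1,3-dipolar cycloaddition of a nitrile oxide to an alkene.

How high is the barrier? From which zero is it counted? What happens to the number at other levels?

Unless the sentence names something else, read every energy as electronic energy at ωB97M-V/def2-TZVP on geometries from B3LYP-D3(BJ)/def2-SVP in the gas phase and every barrier as measured from the separated molecules. For the saddle point of this step, the calculation arrives at a barrier of 11.9 kcal/mol at ωB97M-V/def2-TZVP//B3LYP-D3(BJ)/def2-SVP in the gas phase, in electronic energy, above the separated molecules. The two partners also form a complex at the reactant end of the path, and this minimum is a starting point of its own. From there the step has a barrier of 19.2 kcal/mol at ωB97M-V/def2-TZVP//B3LYP-D3(BJ)/def2-SVP in the gas phase, in electronic energy, above the complex of the two partners.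

How far apart do the two zeros lie on the geometry's own level? Counted from the complex of the two partners the barrier in electronic energy at B3LYP-D3(BJ)/def2-SVP in the gas phase is 9.2 kcal/mol higher than counted from the separated molecules. Keep basis-set superposition in mind: with a double-zeta basis, partners that sit close use each other's basis functions, so the complex and the saddle point both come out a few kcal/mol too low relative to the separated molecules.

Now the level, with the geometries left alone. Side by side, the barrier in electronic energy above the separated molecules in the gas phase, always with the saddle point and the minima on both sides as optimised at B3LYP-D3(BJ)/def2-SVP, comes to 7.2 kcal/mol at B3LYP-D3(BJ)/def2-SVP, 12.7 kcal/mol at M06-2X/6-311+G(d,p), 7.5 kcal/mol at PBE0-D3(BJ)/def2-SVP, 9.9 kcal/mol at PBE0-D3(BJ)/def2-TZVP and 11.9 kcal/mol at ωB97M-V/def2-TZVP. Each level then goes against the one that made the geometries. Taking them in turn, set against B3LYP-D3(BJ)/def2-SVP, M06-2X/6-311+G(d,p)//B3LYP-D3(BJ)/def2-SVP raises the barrier, counted from the separated molecules, by 5.5 kcal/mol; both barriers are in electronic energy in the gas phase. Next, set against B3LYP-D3(BJ)/def2-SVP, PBE0-D3(BJ)/def2-SVP//B3LYP-D3(BJ)/def2-SVP moves the barrier, counted from the separated molecules, by 0.3 kcal/mol: the two values count as about the same; both barriers are in electronic energy in the gas phase. Finally, set against B3LYP-D3(BJ)/def2-SVP, PBE0-D3(BJ)/def2-TZVP//B3LYP-D3(BJ)/def2-SVP raises the barrier, counted from the separated molecules, by 2.7 kcal/mol; both barriers are in electronic energy in the gas phase.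

Where does the step lead? The path has a -27.4 kcal/mol reaction energy at B3LYP-D3(BJ)/def2-SVP in the gas phase, in electronic energy, between the minima at the two ends of the path. The step shows a -38.4 kcal/mol reaction energy at ωB97M-V/def2-TZVP//B3LYP-D3(BJ)/def2-SVP in the gas phase, in electronic energy, between the minima at the two ends of the path.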